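The forecaster judged the short distance from silicon to the carbonyl oxygen to be the thing to look at. The step as drawn is `C[C:4](=[O:5])[N:7](C)[SiH2:1]c1ccccc1Cl>>C/[C:4]([O:5][SiH2:1]c1ccccc1Cl)=[N:7]\C`. Si1 sits on N7, and C4 joins N7 to O5. Si1-N7 breaks and Si1-O5 forms in the same step, while N7-C4 gains double-bond character and C4-O5 drops to a single bond.

The step drawn here, read from left to right, is a 1,3-shift of a silyl group from nitrogen to oxygen.

The forecaster pictured a cyclic arrangement in which Si1 is bound to both N7 and O5.

What would such a shift cost? The forecaster reasoned that O5 would be a good internal nucleophile toward silicon. It expected the chlorinated aryl group to make silicon somewhat more electrophilic. Against that, the cyclic arrangement should cost energy, and the delocalisation within the amide should be partly disrupted.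

Where on the path would the transition state lie? The forecaster assumed the two end structures to be of comparable stability. It concluded that the transition state should sit near the middle of the path.

How long would the two silicon bonds be at that point? Both should be stretched beyond their normal single-bond lengths. The forecaster expected Si1-N7 to be the longer of the two, since nitrogen would be the larger partner.

Does the calculation find a transition state for this shift? It locates one with a single imaginary frequency of 226i cm-1. Along the path the bonds change in one stage. As for the motion across the top, of the stretching of the two forming and breaking bonds in the imaginary mode, Si1-O5 makes up 58%, and of the stretching of the two forming and breaking bonds in the imaginary mode, Si1-N7 makes up 42%.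

What happens to the bond that leaves silicon? The path opens with Si1-N7 measuring 1.79 Å at the reactant end of the path. The optimised transition state has Si1-N7 measuring 2.00 Å at the transition state. The forecast of 2.08 Å for Si1-N7 is 0.08 Å longer than the calculated value and counts as a hit.

And the bond that arrives at silicon? The path ends with Si1-O5 measuring 1.71 Å at the product end of the path. Back at the transition state stands Si1-O5 measuring 1.95 Å at the transition state. The forecast of 1.98 Å for Si1-O5 is 0.03 Å longer than the calculated value and counts as a hit.

How far have the bonds come? The bond orders are of Wiberg's kind, in the IAO basis and the charges are IAO charges, at B3LYP-D3(BJ)/def2-SVP. Around Si1 the transition state shows Si1-O5 with a bond order of 0.44 at the transition state and Si1-N7 with a bond order of 0.47. Around C4 the same structure shows N7-C4 with a bond order of 1.53 and C4-O5 with a bond order of 1.29. Si1-O5 has made 57% of its change in bond order, and Si1-N7 has made 44% of its change in bond order. On average the two forming and breaking bonds stand at 51% of their change in bond order. The blind forecast that the transition state would be central holds: the transition state is central.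

Where does the charge sit on the three atoms around the moving group? Silicon starts the path with 0.88 e on Si1 at the reactant end of the path and carries 0.91 e on Si1 at the transition state. The nitrogen has -0.44 e on N7 at the reactant end of the path and then -0.35 e on N7 at the transition state. The oxygen has -0.48 e on O5 at the reactant end of the path and then -0.53 e on O5 at the transition state.

What remains is the energy of the shift. Unless something else is named, barriers are counted from the reactant at its lowest located minimum and given in electronic energy, in the gas phase, at ωB97M-V/def2-TZVP//B3LYP-D3(BJ)/def2-SVP. The two ends of the path stand apart by a reaction energy that comes to 5.6 kcal/mol between the reactant and the product, each at its lowest located minimum, in electronic energy at ωB97M-V/def2-TZVP//B3LYP-D3(BJ)/def2-SVP in the gas phase. At this level the two end structures lie further apart in stability than the forecaster assumed. The climb to the transition state is a barrier that comes to 14.1 kcal/mol above the reactant at its lowest located minimum, in electronic energy at ωB97M-V/def2-TZVP//B3LYP-D3(BJ)/def2-SVP in the gas phase. The blind forecast of 24.0 kcal/mol for the barrier in electronic energy above the reactant at its lowest located minimum at ωB97M-V/def2-TZVP//B3LYP-D3(BJ)/def2-SVP in the gas phase lies 9.9 kcal/mol over the calculated value.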